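Which bonds have to be made and broken when this alcohol meets this imine, `c1coc([CH2:4][OH:7])n1.C[N:3]=[CH2:5]>>c1coc([CH:4]=[O:7])n1.C[NH:3][CH3:5]`?

Two bonds form, H4-C5 and H7-N3, and two break, H4-C4 and O7-H7. As drawn, from left to right, this step is an uncatalysed transfer of two hydrogens from an alcohol to an imine. Start with the alcohol. Its C4 stands outside the five-membered ring and is bound to the oxygen O7, to H4, to a second hydrogen and to the ring carbon that lies between the ring oxygen and the ring nitrogen. O7 carries H7. In the imine, N3 carries a methyl group and is double-bonded to the methylene carbon C5. H4 passes from C4 to C5, and H7 passes from O7 to N3. C4-O7 rises to a double bond, which gives the aldehyde `[O:7]=[CH:4]c1ncco1`, with C4 now bearing one hydrogen. C5-N3 drops to a single bond, and C5 becomes a methyl carbon. N3 ends with two methyl groups and the former H7 in dimethylamine, `CNC`.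

One level serves throughout, B3LYP-D3(BJ)/def2-SVP, and the energies are electronic; every structure stays as optimised in the gas phase; a solvent model changes the energy alone; as its zero a barrier has the separated molecules. In the gas phase this step's barrier is 18.3 kcal/mol; in a conductor-like polarizable continuum model of toluene it is 17.8 kcal/mol: a change of -0.5 kcal/mol. In the class as counted, 167 steps, the median shift of the barrier is +0.8 kcal/mol; eight of ten lie between +0.4 kcal/mol and +1.1 kcal/mol; this step is one of the counted; it lies below that span. Where a further step of this class comes in, add 0.8 kcal/mol to the value in the gas phase, and the result estimates that step's barrier in the conductor-like model of toluene, in most cases within 0.4 kcal/mol (so far does the span reach from its median); the margin tells how well the one medium's barrier can stand in for the other's, nothing on the continuum model's accuracy. This step's barrier by the rule is 18.3 kcal/mol plus 0.8 kcal/mol, which is 19.1 kcal/mol, while the conductor-like model of toluene gives 17.8 kcal/mol; the two lie 1.3 kcal/mol apart, outside the margin; had nothing been added, only 0.5 kcal/mol would lie between the two: this step is served better without the rule.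

How often such an estimate holds was counted on some computed cases of the class; for further cases it may hold less often.

With the geometries unchanged, a better level, ωB97M-V/def2-TZVP, gives this step a gas-phase barrier of 29.4 kcal/mol.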